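In `C[C@H:6](c1ncco1)[OH:4].COC[CH:9]=[O:7]>>C[C:6](c1ncco1)=[O:4].COC[CH2:9][OH:7]`, C6 carries a methyl group, an oxazole ring, the hydroxyl oxygen O4 with its H4, and H6. C9, in the second molecule, is an aldehyde carbon: it carries a methoxymethyl group and is double-bonded to O7. Nothing besides these two molecules appears in the drawing. H6 passes from C6 to C9, and H4 passes from O4 to O7. So H6-C9 and H4-O7 form, while H6-C6 and O4-H4 break. C6-O4 rises to a double bond, and C9-O7 drops to a single bond. The products are a ketone, with the methyl group and the oxazole ring on C6, and a primary alcohol, with the methoxymethyl group on C9. As drawn, from left to right, this step is an uncatalysed transfer of two hydrogens from an alcohol to a carbonyl group.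

The saddle point and the minima on both sides were optimised at B3LYP-D3(BJ)/def2-SVP. PBE0-D3(BJ)/def2-SVP and PBE0-D3(BJ)/def2-TZVP enter as single points on those geometries. How high is the barrier at each of the three levels, and how far do the numbers differ from one level to the next? The setting, unless another is named: electronic energy, B3LYP-D3(BJ)/def2-SVP, the gas phase, with a barrier measured from the separated molecules.

The optimised saddle point comes with a 17.4 kcal/mol barrier above the separated molecules, in electronic energy at B3LYP-D3(BJ)/def2-SVP in the gas phase. The first single point on those geometries yields a 15.5 kcal/mol barrier above the separated molecules, in electronic energy at PBE0-D3(BJ)/def2-SVP//B3LYP-D3(BJ)/def2-SVP in the gas phase. The second single point yields a 19.4 kcal/mol barrier above the separated molecules, in electronic energy at PBE0-D3(BJ)/def2-TZVP//B3LYP-D3(BJ)/def2-SVP in the gas phase.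

What do the three levels give for the step as a whole, from the two reactants to the ketone and the alcohol? The calculation assigns the step a reaction energy that comes to -6.7 kcal/mol between the separate, relaxed molecules of the two sides, in electronic energy at B3LYP-D3(BJ)/def2-SVP in the gas phase. The next level in the sequence yields a reaction energy that comes to -6.5 kcal/mol between the separate, relaxed molecules of the two sides, in electronic energy at PBE0-D3(BJ)/def2-SVP//B3LYP-D3(BJ)/def2-SVP in the gas phase. The last of the three yields a reaction energy that comes to -6.5 kcal/mol between the separate, relaxed molecules of the two sides, in electronic energy at PBE0-D3(BJ)/def2-TZVP//B3LYP-D3(BJ)/def2-SVP in the gas phase.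

That leaves the barriers, set against the level at which the geometries were found. From B3LYP-D3(BJ)/def2-SVP to PBE0-D3(BJ)/def2-SVP//B3LYP-D3(BJ)/def2-SVP the barrier, counted from the separated molecules, falls by 1.9 kcal/mol; both barriers are in electronic energy in the gas phase. From B3LYP-D3(BJ)/def2-SVP to PBE0-D3(BJ)/def2-TZVP//B3LYP-D3(BJ)/def2-SVP the barrier, counted from the separated molecules, rises by 2.0 kcal/mol; both barriers are in electronic energy in the gas phase. Outside that comparison, ωB97M-V/def2-TZVP, which benchmarks usually find more accurate, gives this step a barrier of 27.1 kcal/mol on the same geometries.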